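`[H]/N=[C:9]1\[NH:8][NH:6][CH2:7][N:1]1N`

Let us start at the board with what has to change. C7-N1 breaks and N8-C9 breaks; those are the only two bonds that are cut, and no new bond is made. The starting material is `[H]/N=[C:9]1\[NH:8][NH:6][CH2:7][N:1]1N`, a five-membered ring of N1, C7, N6, N8 and C9, with an amino group on N1 and an imino group outside the ring on C9.

Cutting these two bonds divides the ring atoms into two sets. C7, N6 and N8 leave as one three-atom fragment, `[H]/[N:8]=[NH+:6]/[CH2-:7]`. As drawn, N8-N6 rises to a double bond there, N6 carries a formal positive charge and C7 a formal negative one. C9 and N1 leave as the other fragment, `[NH+]#[C:9][N-:1]N`, which keeps the amino group on N1 and the outer nitrogen on C9; the drawing puts a formal negative charge on N1 and a formal positive charge on that outer nitrogen, whose bond to C9 rises from double to triple.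

At the saddle point the reacting atoms form a ring of five atoms.

Now we need energies, and we fix the convention once: what follows is electronic energy at B3LYP-D3(BJ)/def2-SVP in the gas phase wherever nothing else is named, with each barrier counted from the minimum at the reactant end of the path.

How high is the climb out of the reactant minimum, and where does the product pair lie? For the climb we write down a barrier in electronic energy above the minimum at the reactant end of the path at B3LYP-D3(BJ)/def2-SVP in the gas phase that comes to 65.1 kcal/mol. For the fragments the optimised minima yield a reaction energy in electronic energy between the minima at the two ends of the path at B3LYP-D3(BJ)/def2-SVP in the gas phase that comes to 44.3 kcal/mol.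

How much do these numbers move when we keep the structures and go through the other methods one name after another? Here we get a barrier in electronic energy above the minimum at the reactant end of the path at B3LYP/def2-SVP//B3LYP-D3(BJ)/def2-SVP in the gas phase that comes to 65.7 kcal/mol, and in electronic energy in the gas phase, the change from B3LYP-D3(BJ)/def2-SVP to B3LYP/def2-SVP//B3LYP-D3(BJ)/def2-SVP moves the barrier, counted from the minimum at the reactant end of the path, by 0.6 kcal/mol, which counts as about the same. The fragments come out with a reaction energy in electronic energy between the minima at the two ends of the path at B3LYP/def2-SVP//B3LYP-D3(BJ)/def2-SVP in the gas phase that comes to 42.6 kcal/mol.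

We move on down the board. The single points deliver a barrier in electronic energy above the minimum at the reactant end of the path at M06-2X/def2-TZVP//B3LYP-D3(BJ)/def2-SVP in the gas phase that comes to 71.4 kcal/mol. Against our starting number, in electronic energy in the gas phase, the change from B3LYP-D3(BJ)/def2-SVP to M06-2X/def2-TZVP//B3LYP-D3(BJ)/def2-SVP raises the barrier, counted from the minimum at the reactant end of the path, by 6.3 kcal/mol. The product side shows a reaction energy in electronic energy between the minima at the two ends of the path at M06-2X/def2-TZVP//B3LYP-D3(BJ)/def2-SVP in the gas phase that comes to 49.9 kcal/mol.

One name is still open on our board. For the product pair we note a reaction energy in electronic energy between the minima at the two ends of the path at ωB97M-V/def2-TZVP//B3LYP-D3(BJ)/def2-SVP in the gas phase that comes to 51.9 kcal/mol. The climb is a barrier in electronic energy above the minimum at the reactant end of the path at ωB97M-V/def2-TZVP//B3LYP-D3(BJ)/def2-SVP in the gas phase that comes to 73.0 kcal/mol. As for the shift, in electronic energy in the gas phase, the change from B3LYP-D3(BJ)/def2-SVP to ωB97M-V/def2-TZVP//B3LYP-D3(BJ)/def2-SVP raises the barrier, counted from the minimum at the reactant end of the path, by 7.9 kcal/mol.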